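The groups on and next to the reacting atoms can be read off the drawing of the step: `C[C@]1(Br)C[C@H:2]2[CH:9]=[CH:8][C@@H:4]1[C:5](=O)[O:6]2>>O=[C:5]=[O:6].C[C@]1(Br)C[CH:2]=[CH:9][CH:8]=[CH:4]1`. As drawn, from left to right, this step is a retro-Diels-Alder loss of carbon dioxide from the bicyclic adduct of a 2-pyrone and an alkene. In the adduct, C2 and C4 are the bridgehead carbons, each bearing one hydrogen, and three two-atom bridges join them. C4 carries the carbonyl carbon C5; its other neighbours are C8 and the ring carbon that bears the bromine and the methyl group. C2 carries the ester oxygen O6; its other neighbours are C9 and a methylene carbon, which is bonded to that same bromine-bearing carbon. The lactone bridge consists of C5 and O6, and the alkene bridge consists of C8 and C9, which share a double bond. C4-C5 breaks and C2-O6 breaks. C5, O6 and the carbonyl oxygen make up carbon dioxide, in which O6-C5 rises to a double bond. In the six-membered carbocycle of the diene product, C4-C8 rises to a double bond, C9-C2 rises to a double bond, and C8-C9 drops to a single bond. Every structure stays as optimised in the gas phase; a solvent model changes the energy alone; all barriers rest on electronic energies from B3LYP-D3(BJ)/def2-SVP; each barrier stands above the reactant at its lowest located minimum. This step has a barrier of 27.9 kcal/mol in a conductor-like polarizable continuum model of acetonitrile and one of 28.1 kcal/mol in the SMD (solvation model based on density) continuum model of acetonitrile; that makes a shift of +0.2 kcal/mol. With 400 steps of this class counted, the median shift of the barrier is +0.3 kcal/mol; eight of ten lie between +0.1 kcal/mol and +0.4 kcal/mol; this step, itself counted, lies within that span. Where a further step of this class comes in, the class's rule gives that step's barrier in the SMD model of acetonitrile as the one in the conductor-like model of acetonitrile plus 0.3 kcal/mol, in most cases within 0.2 kcal/mol, the span's greatest distance from the median; such a margin leaves each model's own error aside; more than half of the median shift is margin here (0.2 kcal/mol of 0.3 kcal/mol): the direction carries to a further step, the size much less so. This step's barrier by the rule is 27.9 kcal/mol plus 0.3 kcal/mol, which is 28.2 kcal/mol; the barrier computed in the SMD model of acetonitrile is 28.1 kcal/mol; the two lie 0.1 kcal/mol apart, inside the margin; without the 0.3 kcal/mol of the rule the gap is 0.2 kcal/mol.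

How often such an estimate holds was counted on some computed cases of the class; for further cases it may hold less often.

On the same geometries the more reliable ωB97M-V/def2-TZVP puts this step's gas-phase barrier 7.0 kcal/mol higher than B3LYP-D3(BJ)/def2-SVP does.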